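How high is the barrier for this ring closure, and what exactly does that number count?

Let us look at the drawing: `Cc1cc(-c2ccccc2Cl)c[c:5]([N:6]=[N+:7]=[N-:9])[n:2]1>>Cc1cc(-c2ccccc2Cl)c[c:5]2[n:6][n:7][n:9][n:2]12`. The azide chain sits on C5 of a six-membered pyridine ring, and C5 is bonded directly to the ring nitrogen N2. The chain runs from N6 through N7 to the terminal N9. The carbon on the far side of N2 carries a methyl group, and the carbon across the ring from N2 carries a chlorophenyl group. N9 can reach N2, so the new bond N2-N9 forms and a five-membered ring closes across C5 and N2. No bond breaks in the drawing.

The step drawn here, read from left to right, is an azide-tetrazole ring closure.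

From these structures alone, a forecaster made a case for how hard this would be. The forecaster expected the bending of the chain and a disturbance of the pyridine ring to be the main cost of the climb. The forecaster reasoned that the methyl group would make the lone pair on N2 more available. It thought the chlorophenyl group would act mostly as a spectator. The closed form should be the lower minimum, with the methyl group and the new five-membered ring both helping.

For the numbers that come now, the level is ωB97M-V/def2-TZVP//B3LYP-D3(BJ)/def2-SVP in the gas phase, the energies are given in electronic energy and a barrier is counted from the reactant at its lowest located minimum, unless something else is named. The calculation gives a barrier of 19.4 kcal/mol in electronic energy above the reactant at its lowest located minimum at ωB97M-V/def2-TZVP//B3LYP-D3(BJ)/def2-SVP in the gas phase. The blind forecast of 22.0 kcal/mol for the barrier in electronic energy above the reactant at its lowest located minimum at ωB97M-V/def2-TZVP//B3LYP-D3(BJ)/def2-SVP in the gas phase lies 2.6 kcal/mol over the calculated value.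

The next question is the starting point of the count. Taking the path's own end as the zero, the climb comes to a barrier of 19.4 kcal/mol in electronic energy above the minimum at the reactant end of the path at ωB97M-V/def2-TZVP//B3LYP-D3(BJ)/def2-SVP in the gas phase.

Now keep the geometries and change the level. With the saddle point and the minima on both sides kept as optimised at B3LYP-D3(BJ)/def2-SVP, the barrier in electronic energy above the reactant at its lowest located minimum in the gas phase comes to 19.5 kcal/mol at B3LYP-D3(BJ)/def2-SVP, 16.9 kcal/mol at B3LYP-D3(BJ)/6-31G(d), 21.7 kcal/mol at M06-2X/6-311+G(d,p), 20.1 kcal/mol at ωB97X-D/6-311+G(d,p) and 19.4 kcal/mol at ωB97M-V/def2-TZVP. Taking the shifts one at a time, going from B3LYP-D3(BJ)/def2-SVP to B3LYP-D3(BJ)/6-31G(d)//B3LYP-D3(BJ)/def2-SVP, in electronic energy in the gas phase, lowers the barrier, counted from the reactant at its lowest located minimum, by 2.6 kcal/mol. In the same way, going from B3LYP-D3(BJ)/def2-SVP to M06-2X/6-311+G(d,p)//B3LYP-D3(BJ)/def2-SVP, in electronic energy in the gas phase, raises the barrier, counted from the reactant at its lowest located minimum, by 2.2 kcal/mol. Finally, going from B3LYP-D3(BJ)/def2-SVP to ωB97X-D/6-311+G(d,p)//B3LYP-D3(BJ)/def2-SVP, in electronic energy in the gas phase, moves the barrier, counted from the reactant at its lowest located minimum, by 0.6 kcal/mol: the two values count as about the same.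

That leaves the place where the step leads, the fused ring `Cc1cc(-c2ccccc2Cl)cc2nnnn12`. The closure ends with a reaction energy of -6.2 kcal/mol in electronic energy between the minima at the two ends of the path at ωB97M-V/def2-TZVP//B3LYP-D3(BJ)/def2-SVP in the gas phase. The calculation also has a reaction energy of -1.0 kcal/mol in electronic energy between the minima at the two ends of the path at B3LYP-D3(BJ)/def2-SVP in the gas phase. It gives, too, a reaction energy of -6.2 kcal/mol in electronic energy between the reactant and the product, each at its lowest located minimum at ωB97M-V/def2-TZVP//B3LYP-D3(BJ)/def2-SVP in the gas phase. The blind forecast of -6.0 kcal/mol for the reaction energy in electronic energy between the reactant and the product, each at its lowest located minimum at ωB97M-V/def2-TZVP//B3LYP-D3(BJ)/def2-SVP in the gas phase lies 0.2 kcal/mol over the calculated value and counts as a hit.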